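`C[N:9]([SiH3:8])[C:1](OCC#N)=[O:7]`

In both carbamates N9 carries a methyl group and a silyl group and is bonded to the carbonyl carbon C1. That carbon also holds the carbonyl oxygen O7 and a second oxygen, the ester oxygen. The cyanomethyl member undergoes `C[N:9]([SiH3:8])[C:1](OCC#N)=[O:7]>>C/[N:9]=[C:1](\OCC#N)[O:7][SiH3:8]`, and the methoxymethyl member undergoes `COCO[C:1](=[O:7])[N:9](C)[SiH3:8]>>COCO/[C:1]([O:7][SiH3:8])=[N:9]\C`. Silicon is the atom that moves: Si8-O7 forms and Si8-N9 breaks. N9-C1 rises to a double bond, and C1-O7 drops to a single bond. The one change lies in the group on the ester oxygen, which is cyanomethyl in `C[N:9]([SiH3:8])[C:1](=[O:7])OCC#N` and methoxymethyl in `COCO[C:1](=[O:7])[N:9](C)[SiH3:8]`. The ester oxygen is a neighbour of C1. The varied group therefore sits on no atom that gains or loses a bond, and its first carbon stands two bonds from C1 and three from O7 and from N9.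

From the structures one would expect any effect to be small and to reach the reacting atoms through the ester oxygen. The forecaster reasoned that the cyano group would pull electron density from that oxygen and weaken its donation into the carbonyl. That withdrawal should leave O7 a poorer nucleophile toward silicon. The methoxymethyl group was expected to withdraw far less, and that should leave O7 a slightly richer centre. The forecaster expected the methoxymethyl member to have the lower barrier, and it also guessed the size of the gap.

Barriers are counted from the minimum at the reactant end of the path; unless something else is named they are given in electronic energy, in the gas phase, at ωB97M-V/def2-TZVP//B3LYP-D3(BJ)/def2-SVP. The blind forecast that the methoxymethyl member would have the lower barrier holds: the barrier in electronic energy above the minimum at the reactant end of the path at ωB97M-V/def2-TZVP//B3LYP-D3(BJ)/def2-SVP in the gas phase for the methoxymethyl member, 17.4 kcal/mol, is lower than that for the cyanomethyl member, 19.5 kcal/mol. On the size of the gap, the blind forecast of 1.2 kcal/mol for the gap by which the methoxymethyl member would lie below the other, both barriers taken in electronic energy above the minimum at the reactant end of the path at ωB97M-V/def2-TZVP//B3LYP-D3(BJ)/def2-SVP in the gas phase, came out 0.9 kcal/mol too small, which counts as a hit. Set side by side, the barrier in electronic energy above the minimum at the reactant end of the path at ωB97M-V/def2-TZVP//B3LYP-D3(BJ)/def2-SVP in the gas phase of the cyanomethyl member lies 2.1 kcal/mol above that of the methoxymethyl member.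

The transition states come next. The ester oxygen and O7 share the carbon C1. The bond to ask about next is Si8-O7, then Si8-N9, and then how evenly the two change. By bond order is meant the Wiberg bond order in the IAO basis, at B3LYP-D3(BJ)/def2-SVP. The two members are about the same in the Si8-O7 distance, the Si8-N9 distance, the mean share of their change in bond order that the two forming and breaking bonds have made and the synchronicity, all at the transition state. As for the position of the saddle point on the path, the transition state is central in both members.

Where the step ends is the remaining question. In the calculation, the reaction energy in electronic energy between the minima at the two ends of the path at ωB97M-V/def2-TZVP//B3LYP-D3(BJ)/def2-SVP in the gas phase for the methoxymethyl member, 11.8 kcal/mol, and that for the cyanomethyl member, 11.6 kcal/mol, are about the same.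

A second pair of barriers comes from the method that supplied the geometries. The cyanomethyl member has a 21.6 kcal/mol barrier in electronic energy above the minimum at the reactant end of the path at B3LYP-D3(BJ)/def2-SVP in the gas phase for the cyanomethyl member, and the methoxymethyl member has a 19.6 kcal/mol barrier in electronic energy above the minimum at the reactant end of the path at B3LYP-D3(BJ)/def2-SVP in the gas phase for the methoxymethyl member.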